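`C[C@:8]1([N+:7]([O-:2])=[CH2:5])[N:1]=[C:3]1N`

Let us start with the bonds. C3-O2 forms, while N7-O2 breaks and C3-C8 breaks. That is the whole skeleton change, and we can read it straight off the drawing: `C[C@:8]1([N+:7]([O-:2])=[CH2:5])[N:1]=[C:3]1N` goes to `C/[C:8](=[N:1]/[C:3](N)=[O:2])[N:7]=[CH2:5]`.

Look at what we have on the left. C8, N1 and C3 make a three-membered ring, with a double bond drawn between N1 and C3 and an amino group on C3. C8 also carries a methyl group and N7. N7 bears the formal positive charge, holds the negatively charged O2, and is doubly bonded to the methylene carbon C5. On the right the ring is gone. O2 has left N7 and now sits on C3 as a carbonyl oxygen, N7 is neutral, and the chain runs from C5 through N7, C8 and N1 to C3. In the drawing C3-N1 drops to a single bond and C8-N1 rises to a double bond. The formal charges of the starting structure have vanished.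

So an oxygen atom moves across, and a ring opens in the same step. We have one saddle point for this, with a minimum on either side of it, and all three structures were optimised at B3LYP-D3(BJ)/def2-SVP in the gas phase. The other two levels are single points on those same structures.

What do we want to know? How high is the barrier for this step, and how far does that number depend on the level we quote it at? Which way does each of the other two levels shift it, and by how much?

Before any energy goes on the board, our convention: barriers are counted from the minimum at the reactant end of the path; unless something else is named they are given in electronic energy, in the gas phase, at B3LYP-D3(BJ)/def2-SVP.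

We take the shifts in turn. Set against B3LYP-D3(BJ)/def2-SVP, M06-2X/def2-TZVP//B3LYP-D3(BJ)/def2-SVP raises the barrier, counted from the minimum at the reactant end of the path, by 4.6 kcal/mol, both in electronic energy in the gas phase. Then the next level: set against B3LYP-D3(BJ)/def2-SVP, ωB97M-V/def2-TZVP//B3LYP-D3(BJ)/def2-SVP raises the barrier, counted from the minimum at the reactant end of the path, by 3.6 kcal/mol, both in electronic energy in the gas phase.

Now the barriers themselves, in the same order of levels. For the oxygen transfer with ring opening, with the saddle point and the minima on both sides kept as optimised at B3LYP-D3(BJ)/def2-SVP, the barrier in electronic energy above the minimum at the reactant end of the path in the gas phase comes to 41.8 kcal/mol at B3LYP-D3(BJ)/def2-SVP, 46.3 kcal/mol at M06-2X/def2-TZVP and 45.3 kcal/mol at ωB97M-V/def2-TZVP.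

That leaves the energy of the step from one end to the other. At the geometry's own level we write down a -79.9 kcal/mol reaction energy in electronic energy between the minima at the two ends of the path at B3LYP-D3(BJ)/def2-SVP in the gas phase. Next to it goes a -77.7 kcal/mol reaction energy in electronic energy between the minima at the two ends of the path at M06-2X/def2-TZVP//B3LYP-D3(BJ)/def2-SVP in the gas phase. The last entry on the board is a -79.8 kcal/mol reaction energy in electronic energy between the minima at the two ends of the path at ωB97M-V/def2-TZVP//B3LYP-D3(BJ)/def2-SVP in the gas phase.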